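What can be read off the drawing before any energy is asked for? The reactant `N#[C:6][CH2:8][C@H:1](N)[NH:2]N` carries, on C1, an amino group and the hydrazine nitrogen N2, which itself bears a second amino nitrogen. Next to C1 sits the methylene carbon C8, and C8 holds the cyano carbon C6. The products are `N[CH:1]=[CH2:8]` and `N#[C:6][NH:2]N`. The cyano group must therefore leave carbon and end on nitrogen. N2-C6 forms, C8-C6 breaks, C1-N2 breaks, and C1-C8 rises to a double bond. The four reacting atoms C1, N2, C6 and C8 close a ring of four atoms at the transition state.

What would one expect from these structures alone? The forecaster reasoned that a four-centre exchange of two single bonds should cost a great deal. It reasoned that the amino group on C1 would push its lone pair toward C1 as the hydrazine nitrogen departs, and that the cyano group would take up charge as N2 adds. The forecaster thought the gas phase would do nothing for the charge separation, so the barrier should stay high yet come below that of an unassisted process. The amino push was expected to start things, so that C1-N2 would change before N2-C6. The forecaster pictured a transition state lying midway. It also expected a path of two-stage character, with cleavage at C1 and then cyano transfer and release.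

What has to be fixed before a number means anything? On the energies, what follows is electronic energy at B3LYP-D3(BJ)/def2-SVP in the gas phase wherever nothing else is named, with each barrier counted from the minimum at the reactant end of the path. On the bonds, bond orders are Wiberg bond orders in the IAO basis.

Where do the three bonds of the ring stand in the middle of the stretch? The place to look is N2, which sits between the carbon it leaves and the carbon it joins: at 50% of the stretch of the path in which the bonds change the electronic energy at B3LYP-D3(BJ)/def2-SVP in the gas phase is 61.5 kcal/mol above the minimum at the reactant end of the path, with N2-C6 at 1.56 Å (bond order 0.76), C8-C6 at 1.60 Å (0.82), C1-N2 at 2.07 Å (0.42). Where is the top itself? In the calculation the transition state lies at 53% of the stretch of the path in which the bonds change. How high is it? The path's own summit amounts to a 61.6 kcal/mol barrier in electronic energy above the minimum at the reactant end of the path at B3LYP-D3(BJ)/def2-SVP in the gas phase. A second functional on the same geometry gives a 67.9 kcal/mol barrier in electronic energy above the minimum at the reactant end of the path at ωB97M-V/def2-TZVP//B3LYP-D3(BJ)/def2-SVP in the gas phase. On the height: the blind forecast of 46.0 kcal/mol for the barrier in electronic energy above the minimum at the reactant end of the path at B3LYP-D3(BJ)/def2-SVP in the gas phase came out 15.6 kcal/mol too low. As for where the summit sits, the blind forecast that the transition state would be central holds: judged by how far the bond changes have come, the transition state is central.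

Which bond is still to be dealt with beyond the top? The bond to watch is the one that holds the cyano carbon to the methylene group. On this bond the computed path is clear: along the path C8-C6 lags behind N2-C6. The same question put to the other breaking bond has an answer too: along the path C8-C6 lags behind C1-N2. And the pair at N2 itself? The blind forecast that C1-N2 would change before N2-C6 along the path has the numbers leaning against it: the bond orders in the middle of the stretch put N2-C6 ahead, though the lead is not wide enough on every measure for a firm call.

What is left of the ring at the product end? The two fragments are to be looked for there, the cyano carbon now on nitrogen: at 98% of the stretch of the path in which the bonds change the electronic energy at B3LYP-D3(BJ)/def2-SVP in the gas phase is 39.7 kcal/mol above the minimum at the reactant end of the path, with N2-C6 at 1.36 Å (bond order 1.13), C8-C6 at 2.35 Å (0.10), C1-N2 at 2.61 Å (0.01). Does the path pause anywhere between its ends? Regarding its shape, the blind forecast that the path would run in two stages does not hold: the path runs in one stage.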